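How far along its path does the saddle point of this step lie, how does that go with the reaction energy, and does this step go with its class?

Begin at the reactant end of the path, before any bond has started to change. One molecule lies there, `C1CC([C@@H:5]([F:7])[CH2:6][SiH3:9])C1`. The reaction as drawn runs `C1CC([C@@H:5]([F:7])[CH2:6][SiH3:9])C1>>[F:7][SiH3:9].C1CC([CH:5]=[CH2:6])C1`. As drawn, from left to right, this step is a four-centre beta-elimination of a 2-substituted ethylsilane.

Read the reactant along its chain. Si9 is a silicon atom that carries three hydrogens and is joined to the methylene carbon C6. C6 carries two hydrogens and is joined to C5. C5 carries the fluorine F7, one hydrogen and a cyclobutyl group, and it is drawn as a stereocentre of defined configuration. The silyl group and the fluorine therefore sit on neighbouring carbons. The cyclobutyl group is a saturated ring of four carbon atoms, and it is drawn alike on both sides of the arrow.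

Now the bonds. Four atoms take part in the change: C5, C6, Si9 and F7. Si9-F7 forms, and the fluorine passes from carbon to silicon. C5-F7 breaks. Si9-C6 breaks, and the silyl group leaves the carbon chain. That makes one bond that forms and two that break. C6-C5 rises to a double bond, with both of its carbons left short of one partner each.

The groups that stay put can be read off as well. No hydrogen moves in the step as drawn. Si9 retains its three hydrogens, C6 its two, and C5 its one. The bond from C5 to the cyclobutyl group is drawn single on both sides. C5 ends as an alkene carbon bearing that ring, and it is a stereocentre in the reactant alone. C6 ends as the methylene end of the new alkene. One molecule has become two: the fluorosilane `F[SiH3]` and the vinylcyclobutane `C=CC1CCC1`.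

Energies are electronic, at B3LYP-D3(BJ)/def2-SVP in the gas phase, counted from the minimum at the reactant end of the path; how far a bond has come means the share made of its change in Wiberg bond order between the path's two ends. 32.1 kcal/mol up to the saddle point, -11.5 kcal/mol from end to end of the path. At the saddle point Si9-F7 measures 1.87 Å (bond order 0.35), Si9-C6 measures 2.10 Å (bond order 0.55) and C5-F7 measures 1.94 Å (bond order 0.28). The 117 steps of its class, computed alike, have a median of 54% for how far the three forming and breaking bonds have come at the saddle point, and eight of ten lie between 51% and 58%; here it is 52% on the mean: this step lies at the lower edge of that span, within a point of its end. These steps split at their median reaction energy, -7.2 kcal/mol: the more downhill half has its saddle points at a median of 54%, the other half at 55%: within a point of each other: in this class the two halves do not part; this step is of the more downhill half. From class to class: of the 167 classes computed alike, the third whose median reaction energies are the most downhill (-107.9 kcal/mol to -35.0 kcal/mol) has its classes' saddle points at a median of 26%, the middle third 39%, the third at the uphill end (-7.8 kcal/mol to +38.4 kcal/mol) 51%; this step's class, at -7.2 kcal/mol, is of the last third; for related steps textbooks know this direction, the more downhill the earlier the saddle point, as the Hammond postulate. In this step's class the bonds have come within 4 points of the class's median in eight of ten or more of the steps: so much to allow for on a next step of the class.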